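In `[O-:3][N+:7]#[C:9]Cl`, C9 carries a chlorine atom and is drawn with a triple bond to N7. N7 bears a formal positive charge and is joined to O3, which bears a formal negative charge. In `C/[CH:1]=[N:5]/C`, C1 carries a methyl group and a hydrogen atom, and a double bond links it to N5, which carries the other methyl group. The step as drawn is `Cl[C:9]#[N+:7][O-:3].C/[CH:1]=[N:5]/C>>C[C@@H:1]1[O:3][N:7]=[C:9](Cl)[N:5]1C`.

As drawn, from left to right, this step is a 1,3-dipolar cycloaddition of a nitrile oxide to an imine.

The product, `C[C@@H:1]1[O:3][N:7]=[C:9](Cl)[N:5]1C`, holds a five-membered ring. Its atoms are C1, O3, N7, C9 and N5, in that order round the ring. Two new bonds close it: C9-N5 joins the chlorine-bearing carbon to the methyl-bearing nitrogen, and O3-C1 joins the oxygen to the carbon that carries the methyl group and the hydrogen atom. N5-C1 drops to a single bond. C9-N7 is drawn triple in the reactant and double in the product, and O3-N7 is drawn single on both sides. The product as drawn bears no formal charge. The chlorine atom stays on C9, and the two methyl groups stay on C1 and on N5.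

What follows is electronic energy at B3LYP-D3(BJ)/def2-SVP in the gas phase wherever nothing else is named, with each barrier counted from the complex of the two partners. The bond orders are of Wiberg's kind, in the IAO basis.

Where does the transition state lie? The transition state lies at 18% of the stretch of the path in which the bonds change. The atoms to look at are the two pairs, C9 with N5 and O3 with C1. At 18% of the stretch of the path in which the bonds change the electronic energy at B3LYP-D3(BJ)/def2-SVP in the gas phase is 9.2 kcal/mol above the complex of the two partners, with C9-N5 at 2.06 Å (bond order 0.29), O3-C1 at 2.61 Å (0.12).

How high is the barrier? The calculation gives a 9.2 kcal/mol barrier in electronic energy above the complex of the two partners at B3LYP-D3(BJ)/def2-SVP in the gas phase, and beside it a 12.0 kcal/mol barrier in electronic energy above the complex of the two partners at ωB97M-V/def2-TZVP//B3LYP-D3(BJ)/def2-SVP in the gas phase.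

Do C9-N5 and O3-C1 change together or one after the other? Along the path O3-C1 lags behind C9-N5. At what point of the stretch does each new bond reach half of its change? C9-N5 reaches half of its change at 30% of the stretch of the path in which the bonds change, and O3-C1 reaches half of its change at 66% of that stretch. The path runs in two stages through a single transition state, with no minimum between them.

The same two pairs, C9 with N5 and O3 with C1, are the ones to look at again. At 100% of the stretch of the path in which the bonds change the electronic energy at B3LYP-D3(BJ)/def2-SVP in the gas phase is 39.6 kcal/mol below the complex of the two partners, with C9-N5 at 1.41 Å (bond order 1.05), O3-C1 at 1.45 Å (0.91). At 100% of that stretch the path is not yet at its end: the energy there lies 4.6 kcal/mol above the minimum at the product end of the path. The step comes out with a -44.2 kcal/mol reaction energy in electronic energy between the minima at the two ends of the path at B3LYP-D3(BJ)/def2-SVP in the gas phase.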